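A: The forecaster pictured a four-centre extrusion as soon as it saw the structures. It reasoned that such an arrangement should be electronically unfavourable.

B: Let me set the structures down before we go on. The reactant is `C[C:9](=O)/[CH:5]=[C:3](/N)[C:6](N)=O`, and the products are `C[C:9](=O)[C:6](N)=O` and `N[C:3]#[CH:5]`. C9 is the acetyl carbonyl carbon, and C6 is the carbon of the carboxamide group. C6-C3 and C9-C5 break, and C6-C9 forms. The reacting atoms C9, C5, C3 and C6 make a ring of four at the transition state. What did the forecaster make of the balance of bonds?

A: The forecaster reasoned that two strong bonds between carbons would be given up for one weak single bond between two carbonyl carbons and one pi bond. It thought that the reactant would also forfeit the conjugation between its amino group and its acetyl carbonyl group. From these costs and the four-centre arrangement it expected a barrier above what the balance of bonds alone would ask.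

B: And the two breaking bonds, did it treat them alike?

A: The forecaster argued that the amino group on C3 could donate into cationic character developing at C3. It reasoned that this should help C6 to depart toward C9, so that C6-C3 should be the more stretched of the two. C9-C5 was expected to be stretched less, because the forecaster pictured C9 as accepting the incoming group while it stayed attached to C5.

B: What look did it give the transition state?

A: The forecaster concluded that the transition state would be late, because it expected both bonds to be elongated and the balance of bonds to be unfavourable. The RGD1 data set reports no path followed from this saddle point at a DFT level; it assigned the saddle point to this reaction with a trained classifier. The saddle point and the energies are the set's: electronic energies at B3LYP-D3/TZVP in the gas phase, each side as the set optimised it, each molecule on its own. Ours, at B3LYP-D3(BJ)/def2-SVP on the set's geometries, are the bond orders (Wiberg, IAO basis) and the IAO charges.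

B: Where does the bond to the carboxamide carbon stand at the saddle point?

A: The optimised geometry has C6-C3 at 2.30 Å at the transition state. On that distance, the forecast of 2.20 Å for C6-C3 was 0.10 Å too short, which counts as a hit.

B: And the bond to the acetyl carbon?

A: For the other breaking bond the same geometry shows C9-C5 at 1.55 Å. The forecast of 1.90 Å for C9-C5 was 0.35 Å too long.

B: What of the new bond between the two carbonyl carbons?

A: The forming contact appears as C6-C9 at 1.98 Å, with a C6-C9 bond order of 0.45.

B: How far has each bond come, counted in bond order?

A: In shares of the change: C6-C3 has made 80% of its change in bond order, C9-C5 has made 15% of its change in bond order, and C6-C9 has made 50% of its change in bond order. Between the two former alkene carbons the calculation finds a C3-C5 bond order of 1.98.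

B: And over the three bonds as a group?

A: On average the three forming and breaking bonds stand at 48% of their change in bond order, beside a synchronicity of 0.65 at the transition state. As to where the saddle point lies between the two sides, the blind forecast that the transition state would be late does not hold: this is a central transition state.

B: Now the energies. How do the two separate products compare with the reactant?

A: The step carries a 54.9 kcal/mol reaction energy. The back reaction faces a reverse barrier above the separate products that comes to 40.9 kcal/mol.

B: And the forward climb?

A: In the forward direction the computed value is a barrier of 95.8 kcal/mol above the reactant. The blind forecast of 105.0 kcal/mol for the barrier was 9.2 kcal/mol too high.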